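`[O:4]1[NH:8][CH2:6][CH2:7][NH:1]1`

Five atoms, O4, N8, C6, C7 and N1, make up the ring in which every bond of this step changes, and at the saddle point the reacting atoms form that ring of five. The starting molecule is `[O:4]1[NH:8][CH2:6][CH2:7][NH:1]1`. In it O4 is joined to both nitrogen atoms, each nitrogen carries one hydrogen, and the two methylene groups C6 and C7 link N8 to N1. All bonds between these atoms are drawn single.

The products are `[NH:1]=[CH2:7]` and `[O-:4][NH+:8]=[CH2:6]`. Reading one side of `[O:4]1[NH:8][CH2:6][CH2:7][NH:1]1>>[NH:1]=[CH2:7].[O-:4][NH+:8]=[CH2:6]` against the other identifies the changes. C7-C6 breaks and N1-O4 breaks, so the cycle falls into two fragments. C7 remains attached to N1, and C7-N1 rises to a double bond. C6 remains attached to N8, and C6-N8 rises to a double bond. O4 stays on N8, where it is drawn with a negative formal charge next to a positive one on nitrogen. No hydrogen changes its place, and no atom outside the cycle takes part.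

The saddle point and the minima on both sides of it were optimised at B3LYP-D3(BJ)/def2-SVP; every other level enters as a single point on those geometries. How high is the barrier for opening the cycle at two bonds in the same step? How far does the number depend on the level that is named with it? Does the energy of the fragments, counted against the starting molecule, keep its sign from one level to another?

A convention comes before any energy: what follows is electronic energy at B3LYP-D3(BJ)/def2-SVP in the gas phase wherever nothing else is named, with each barrier counted from the minimum at the reactant end of the path. For the cleavage the optimisation's own level yields a barrier of 20.1 kcal/mol in electronic energy above the minimum at the reactant end of the path at B3LYP-D3(BJ)/def2-SVP in the gas phase. Single points on the same structures then give a barrier of 20.3 kcal/mol in electronic energy above the minimum at the reactant end of the path at B3LYP/def2-SVP//B3LYP-D3(BJ)/def2-SVP in the gas phase. Next in the series stands a barrier of 30.2 kcal/mol in electronic energy above the minimum at the reactant end of the path at M06-2X/def2-TZVP//B3LYP-D3(BJ)/def2-SVP in the gas phase. The fourth value is a barrier of 29.7 kcal/mol in electronic energy above the minimum at the reactant end of the path at ωB97M-V/def2-TZVP//B3LYP-D3(BJ)/def2-SVP in the gas phase.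

The reaction energies are taken in the same order. The two ends of the path are separated by a -5.3 kcal/mol reaction energy in electronic energy between the minima at the two ends of the path at B3LYP-D3(BJ)/def2-SVP in the gas phase. The single point that comes next has a -6.9 kcal/mol reaction energy in electronic energy between the minima at the two ends of the path at B3LYP/def2-SVP//B3LYP-D3(BJ)/def2-SVP in the gas phase. It is followed by a 1.5 kcal/mol reaction energy in electronic energy between the minima at the two ends of the path at M06-2X/def2-TZVP//B3LYP-D3(BJ)/def2-SVP in the gas phase. The series closes with a 1.9 kcal/mol reaction energy in electronic energy between the minima at the two ends of the path at ωB97M-V/def2-TZVP//B3LYP-D3(BJ)/def2-SVP in the gas phase.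

The shifts of the barrier against the level of the geometries remain. In electronic energy in the gas phase, the change from B3LYP-D3(BJ)/def2-SVP to B3LYP/def2-SVP//B3LYP-D3(BJ)/def2-SVP moves the barrier, counted from the minimum at the reactant end of the path, by 0.2 kcal/mol, which counts as about the same. In electronic energy in the gas phase, the change from B3LYP-D3(BJ)/def2-SVP to M06-2X/def2-TZVP//B3LYP-D3(BJ)/def2-SVP raises the barrier, counted from the minimum at the reactant end of the path, by 10.1 kcal/mol. In electronic energy in the gas phase, the change from B3LYP-D3(BJ)/def2-SVP to ωB97M-V/def2-TZVP//B3LYP-D3(BJ)/def2-SVP raises the barrier, counted from the minimum at the reactant end of the path, by 9.6 kcal/mol.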